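`[CuH:1]<-1(<-[CH:4](CNC(COc2ccc(cc2)-c2cn(C)c(cc2)=O)=O)=[CH2:3]1)<-[C:2]1N(c2c(C)cc(cc2C)C)CCN1c1c(C)cc(C)cc1C`

The organic partner is a terminal alkene, held side-on by Cu1 through C3 and C4. C4 carries the chain, which holds an amide and ends in an aryl ether, and C3 is the unsubstituted end of the alkene. The whole step reads:

`[CuH:1]<-1(<-[CH:4](CNC(COc2ccc(cc2)-c2cn(C)c(cc2)=O)=O)=[CH2:3]1)<-[C:2]1N(c2c(C)cc(cc2C)C)CCN1c1c(C)cc(C)cc1C>>[Cu:1](<-[C:2]1N(CCN1c1c(C)cc(C)cc1C)c1c(cc(cc1C)C)C)[C@@H:4](CNC(COc1ccc(-c2cn(c(cc2)=O)C)cc1)=O)[CH3:3]`

The step is the shift of a hydride from copper to the end carbon of a bound alkene. Arrows mark ligand atoms that lend electrons to the metal, and neighbouring carbons with arrows are held side-on as one unit. The source of both geometries and energies is OrbMol v2, which is a neural network potential; OrbMol v2 approximates ωB97M-V/def2-TZVPD, and a small network trained at that level on like steps corrected both geometries and energies.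

Now to what sits on the metal. In the starting complex Cu1 bears a dimesityl imidazolidinylidene carbene. C2 is the carbon of that ligand bonded to Cu1, and it stands between the two ring nitrogens. Cu1 also carries H1, the atom that moves, along with the side-on alkene. By the drawing, C3-H1 forms, and Cu1-H1 and Cu1-C3 break. In the drawn end, Cu1 remains bonded to C2 and is bonded to C4 alone on the organic side, while C3 has become a methyl carbon that includes the former H1. The amide and the aryl ether appear unchanged on both sides of the step.

The drawing leaves several matters open. Which carbon of the alkene takes H1? The drawing set the direction of addition, the calculation did not choose it, and the direction with Cu1 on C3 is not told here. Does the spin change along the way? All three points were calculated with paired spins, as a singlet. Could another part of the molecule react with the copper hydride instead? No other reactive group of the molecule was tested. Does this account cover the whole catalytic cycle? This is a single step of the cycle, from a complex treated as already formed.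

The shape comes first, then the energies. What happens to the bonds at Cu1 and to the bond between C4 and C3 on the way to the top of the step? Cu1-H1 goes from 1.58 Å in the reactant form to 1.63 Å at the saddle, and Cu1-C3 runs from 2.03 Å in the reactant form to 2.04 Å in the transition state. In the reactant form C4-C3 is 1.38 Å, at the saddle point 1.45 Å. At the saddle point C3-H1 measures 1.61 Å, and Cu1-C2 reads 1.91 Å at the saddle point. What do the lengths look like in the product form? Bond lengths at the end are not given, as too few were checked.

The zero is the starting minimum, in gas-phase electronic energy. Going forward, the step passes over an activation barrier of 12.0 kcal/mol. A single starting conformer stands behind the barrier. The step ends 23.7 kcal/mol below its start, and this leaves an activation barrier of 35.7 kcal/mol for the way back. One caution applies to all these energies: the electronic energies include no zero-point energy, and a hydrogen moves in this step.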